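Let us start with what sits on the reacting atoms in `Clc1ccccc1C[C:9]#[CH:8].C[B:1](Cl)[Cl:5]>>C[B:1](Cl)/[CH:8]=[C:9](/Cc1ccccc1Cl)[Cl:5]`. C8 is the end carbon of the alkyne and carries one hydrogen. C9 carries a methylene group, and that methylene joins a benzene ring with a chlorine on the neighbouring ring carbon. B1 carries a methyl group and two chlorines, and Cl5 is the chlorine that moves.

As drawn, from left to right, this step is a haloboration of an alkyne, boron and the halogen adding to one side over four centres.

Reading the two ends of the arrow, we see that C8-B1 forms, C9-Cl5 forms and B1-Cl5 breaks. C8-C9 drops to a double bond. How high is the saddle point between these two ends? And when we say "the barrier", which number do we mean? Does it stay put as we change the kind of energy, or does it move, and in which direction at each stage?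

We need a convention on the board before we write any value: unless the sentence names something else, read every energy as electronic energy at ωB97M-V/def2-TZVP on geometries from B3LYP-D3(BJ)/def2-SVP in the gas phase and every barrier as measured from the separated molecules. On that footing, the calculation finds a 13.7 kcal/mol barrier at ωB97M-V/def2-TZVP//B3LYP-D3(BJ)/def2-SVP in the gas phase, in electronic energy, above the separated molecules.

Now we work through the kinds of energy, one at a time. Zero-point energy is the vibrational energy that a molecule keeps even in its lowest quantum state. With that term included, the same saddle point has a 14.4 kcal/mol barrier at ωB97M-V/def2-TZVP//B3LYP-D3(BJ)/def2-SVP in the gas phase, in electronic energy with zero-point energy, above the separated molecules. Going from electronic energy to electronic energy with zero-point energy at B3LYP-D3(BJ)/def2-SVP in the gas phase moves the barrier, counted from the separated molecules, by 0.7 kcal/mol: the two values count as about the same.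

Enthalpy is our next entry, and here we write a 13.8 kcal/mol barrier at ωB97M-V/def2-TZVP//B3LYP-D3(BJ)/def2-SVP in the gas phase, in enthalpy, above the separated molecules. Going from electronic energy to enthalpy at B3LYP-D3(BJ)/def2-SVP in the gas phase moves the barrier, counted from the separated molecules, by 0.1 kcal/mol: the two values count as about the same.

Then we turn to free energy, where the board shows a 27.5 kcal/mol barrier at ωB97M-V/def2-TZVP//B3LYP-D3(BJ)/def2-SVP in the gas phase, in free energy (harmonic, 1 atm), above the separated molecules. Going from electronic energy to free energy (harmonic, 1 atm) at B3LYP-D3(BJ)/def2-SVP in the gas phase raises the barrier, counted from the separated molecules, by 13.8 kcal/mol.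

What happens when we change the treatment of the low modes? That version of the free energy gives a 28.6 kcal/mol barrier at ωB97M-V/def2-TZVP//B3LYP-D3(BJ)/def2-SVP in the gas phase, in free energy (low modes after Grimme, 1 atm), above the separated molecules. Going from electronic energy to free energy (low modes after Grimme, 1 atm) at B3LYP-D3(BJ)/def2-SVP in the gas phase raises the barrier, counted from the separated molecules, by 14.9 kcal/mol.

The standard state is the remaining choice we can change here. With that change, we write a 25.6 kcal/mol barrier at ωB97M-V/def2-TZVP//B3LYP-D3(BJ)/def2-SVP in the gas phase, in free energy (harmonic, 1 M), above the separated molecules. Going from electronic energy to free energy (harmonic, 1 M) at B3LYP-D3(BJ)/def2-SVP in the gas phase raises the barrier, counted from the separated molecules, by 11.9 kcal/mol. Keeping the same standard state and using the other treatment of the low modes, we arrive at a 26.7 kcal/mol barrier at ωB97M-V/def2-TZVP//B3LYP-D3(BJ)/def2-SVP in the gas phase, in free energy (low modes after Grimme, 1 M), above the separated molecules. Going from electronic energy to free energy (low modes after Grimme, 1 M) at B3LYP-D3(BJ)/def2-SVP in the gas phase raises the barrier, counted from the separated molecules, by 13.0 kcal/mol.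

Where does the step lead?

The step has a -15.3 kcal/mol reaction energy at B3LYP-D3(BJ)/def2-SVP in the gas phase, in electronic energy, between the minima at the two ends of the path.

It also has a -13.3 kcal/mol reaction energy at ωB97M-V/def2-TZVP//B3LYP-D3(BJ)/def2-SVP in the gas phase, in electronic energy, between the minima at the two ends of the path.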